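Take the step as drawn, `N#CC[N:4]=[N+:7]=[N-:2].Clc1cccc([C:1]#[CH:8])c1>>N#CC[n:4]1[n:7][n:2][cH:8][c:1]1-c1cccc(Cl)c1`, and look at what sits on the reacting atoms. On the azide, N4 carries the cyanomethyl group, N2 at the other end carries no group at all, and N7 stands between them. On the alkyne, C1 carries the chlorophenyl ring, with its chlorine in the meta position, and C8 carries only its hydrogen. Which bonds must form? Two: N4-C1 and N2-C8. The product, `N#CC[n:4]1[n:7][n:2][cH:8][c:1]1-c1cccc(Cl)c1`, holds a five-membered ring of N4, N7, N2, C8 and C1, with the cyanomethyl group on N4 and the chlorophenyl ring on the neighbouring C1. As drawn, from left to right, this step is a 1,3-dipolar cycloaddition of an azide to an alkyne.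

Where does the geometry come from? The saddle point and the minima on both sides were optimised at B3LYP-D3(BJ)/def2-SVP, and every other level you meet here is a single point on those geometries. That leaves you with open questions. How high is the barrier at the geometry's own level? How far does the number differ at the other levels? And what does each level give for the reaction energy?

Start at home. Unless something else is named, barriers are counted from the separated molecules and given in electronic energy, in the gas phase, at B3LYP-D3(BJ)/def2-SVP. The calculation finds a barrier of 11.5 kcal/mol at B3LYP-D3(BJ)/def2-SVP in the gas phase, in electronic energy, above the separated molecules. For the product side you have a reaction energy of -73.8 kcal/mol at B3LYP-D3(BJ)/def2-SVP in the gas phase, in electronic energy, between the separate, relaxed molecules of the two sides.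

What does the dispersion term do here? At B3LYP-D3(BJ)/def2-SVP, in electronic energy, the D3(BJ) dispersion term lowers the barrier, counted from the separated molecules, by 8.1 kcal/mol. Now leave that term out. On the same geometries the step has a barrier of 19.6 kcal/mol at B3LYP/def2-SVP//B3LYP-D3(BJ)/def2-SVP in the gas phase, in electronic energy, above the separated molecules. Beside it stands a reaction energy of -66.3 kcal/mol at B3LYP/def2-SVP//B3LYP-D3(BJ)/def2-SVP in the gas phase, in electronic energy, between the separate, relaxed molecules of the two sides.

Turn next to M06-2X/def2-TZVP. What do you get there? The computed step has a barrier of 20.3 kcal/mol at M06-2X/def2-TZVP//B3LYP-D3(BJ)/def2-SVP in the gas phase, in electronic energy, above the separated molecules. On the product side it has a reaction energy of -69.7 kcal/mol at M06-2X/def2-TZVP//B3LYP-D3(BJ)/def2-SVP in the gas phase, in electronic energy, between the separate, relaxed molecules of the two sides. How big is the shift against the geometry's own level? In electronic energy in the gas phase, the change from B3LYP-D3(BJ)/def2-SVP to M06-2X/def2-TZVP//B3LYP-D3(BJ)/def2-SVP raises the barrier, counted from the separated molecules, by 8.8 kcal/mol.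

One level remains, ωB97X-D/def2-TZVP. Here the step shows a barrier of 19.4 kcal/mol at ωB97X-D/def2-TZVP//B3LYP-D3(BJ)/def2-SVP in the gas phase, in electronic energy, above the separated molecules. Its product side comes to a reaction energy of -72.4 kcal/mol at ωB97X-D/def2-TZVP//B3LYP-D3(BJ)/def2-SVP in the gas phase, in electronic energy, between the separate, relaxed molecules of the two sides. And the shift against the geometry's own level? In electronic energy in the gas phase, the change from B3LYP-D3(BJ)/def2-SVP to ωB97X-D/def2-TZVP//B3LYP-D3(BJ)/def2-SVP raises the barrier, counted from the separated molecules, by 7.9 kcal/mol.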